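How high is the barrier in `C/[CH:6]=[CH:1]\[CH2:9][B:7](C)C>>C[C@H:6]([CH:1]=[CH2:9])[B:7](C)C`, and what does its transition state look like?

Seeing only these structures the forecaster thought that the alkene could donate readily into the vacant orbital on B7. As drawn, from left to right, this step is a 1,3-borotropic shift of an allylboron compound. Let us now read the drawing slowly, one atom at a time, as you would with a pencil and nothing else. On the left, C6 carries a methyl group and is double-bonded to C1. C1 is joined to C9, and C9 holds B7, which carries two methyl groups. On the right, B7 sits on C6, and the chain finishes in a methylene end at C9. So B7-C9 breaks, the new bond B7-C6 forms, C1-C6 drops to a single bond and C9-C1 rises to a double bond.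

Now follow the reasoning from there, with no computer at hand. The forecaster pictured the bond to C9 loosening as the bond to C6 tightened. The forecaster reasoned that the methyl group on C6 would make that carbon more electron-rich and help bond formation, a premise that is probably mistaken, since a methyl group on an alkene mainly enriches the far carbon, here C1. It also reasoned that boron on a secondary carbon would be slightly less favourable than boron on a primary one. The forecaster concluded that the step should be mildly uphill, and that the transition state should be central. The forecaster expected both B7-C6 and B7-C9 to be stretched well beyond a normal boron-carbon single bond. It expected B7-C6 to be a little longer than B7-C9. The forecaster inferred a figure for the barrier from that ready donation and that penalty at the secondary carbon.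

Now put those thoughts aside and ask the calculation, one question at a time. Where does boron stand at the top of the climb? Begin with the bond it leaves. Here the computed structures show a B7-C9 distance of 1.59 Å at the reactant end of the path and a B7-C9 distance of 1.86 Å at the transition state. The forecast of 2.20 Å for B7-C9 came out 0.34 Å too long.

Turn then to the bond it gains. For this one the computed geometry offers a B7-C6 distance of 1.60 Å at the product end of the path and a B7-C6 distance of 1.82 Å at the transition state. The forecast of 2.24 Å for B7-C6 came out 0.42 Å too long. Put the two lengths next to each other, and B7-C6 at the transition state, 1.82 Å, is shorter than B7-C9, 1.86 Å.

Lengths alone leave your second question open, and we need a measure of how far each bond has travelled. Here the charges are IAO charges and the bond orders are of Wiberg's kind, in the IAO basis, at B3LYP-D3(BJ)/def2-SVP. The optimised saddle structure has a B7-C6 bond order of 0.60 at the transition state and a B7-C9 bond order of 0.56. In the carbon chain it has a C9-C1 bond order of 1.30 and a C1-C6 bond order of 1.23. Now read those values as progress for each bond: B7-C6 stands at 62% of its change in bond order, and B7-C9 stands at 44% of its change in bond order. At the transition state, B7-C6 is further along than B7-C9. The two bonds show a synchronicity of 0.83 at the transition state. The two forming and breaking bonds have made 53% of their change in bond order on average at the transition state. The blind forecast that the transition state would be central holds: the transition state is central.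

What happens to the charge on the way up? Look at boron, where the calculation has B7 with a charge of 0.35 e at the reactant end of the path and B7 with a charge of 0.18 e at the transition state. For the carbon it leaves, the values are C9 with a charge of -0.38 e at the reactant end of the path and C9 with a charge of -0.31 e at the transition state.

That leaves the height of the climb, which you asked about at the start. Energies are given in electronic energy at ωB97M-V/def2-TZVP//B3LYP-D3(BJ)/def2-SVP in the gas phase, unless something else is named, and a barrier is counted from the minimum at the reactant end of the path. The path runs in one stage. Between its two ends lies a 2.4 kcal/mol reaction energy in electronic energy between the minima at the two ends of the path at ωB97M-V/def2-TZVP//B3LYP-D3(BJ)/def2-SVP in the gas phase.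

Does the surrounding medium change the picture? Going from the gas phase to the SMD (solvation model based on density) continuum model of acetonitrile at B3LYP-D3(BJ)/def2-SVP, in electronic energy, moves the barrier, counted from the reactant at its lowest located minimum, by 0.4 kcal/mol, which counts as about the same. For the other solvent, going from the gas phase to the SMD (solvation model based on density) continuum model of toluene at B3LYP-D3(BJ)/def2-SVP, in electronic energy, moves the barrier, counted from the reactant at its lowest located minimum, by 0.1 kcal/mol, which counts as about the same.

Finally, take the barrier itself, level by level. The barrier in electronic energy above the minimum at the reactant end of the path in the gas phase, always with the saddle point and the minima on both sides as optimised at B3LYP-D3(BJ)/def2-SVP, comes to 17.2 kcal/mol at B3LYP-D3(BJ)/def2-SVP, 13.1 kcal/mol at M06-2X/def2-TZVP, 13.0 kcal/mol at PBE0-D3(BJ)/def2-TZVP, 16.1 kcal/mol at ωB97X-D/def2-TZVP and 14.7 kcal/mol at ωB97M-V/def2-TZVP. The blind forecast of 15.0 kcal/mol for the barrier in electronic energy above the minimum at the reactant end of the path at ωB97M-V/def2-TZVP//B3LYP-D3(BJ)/def2-SVP in the gas phase came out 0.3 kcal/mol too high, which counts as a hit.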